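B: Where between its two ends does the transition state of this step stand, and how high is it?

A: Start from the drawing: `CS[C:5](=[S:8])[O:1][c:3]1ccc(-c2ccccc2Cl)cc1>>CS[C:5]([S:8][c:3]1ccc(-c2ccccc2Cl)cc1)=[O:1]`

A: As drawn, from left to right, this step is a 1,3 shift of an aryl group from oxygen to sulfur in O-aryl thiono compounds.

B: Which bonds have to change?

A: C3-S8 forms and C3-O1 breaks. C5-S8 drops to a single bond and O1-C5 rises to a double bond.

B: What stands around the reacting atoms?

A: C3 is a ring carbon, and a chlorophenyl group is attached opposite it on the same ring. C5 also bears a methylthio group.

B: How long are the two bonds at C3 once the saddle point is reached?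

A: The optimised structure has 2.31 Å for C3-S8 and 1.87 Å for C3-O1 at the transition state. The two ends of the path have a C3-O1 distance of 1.39 Å at the reactant end of the path and a C3-S8 distance of 1.78 Å at the product end of the path.

B: Do those two bonds keep pace with each other?

A: Charges are IAO charges and bond orders are Wiberg bond orders in the IAO basis, at B3LYP-D3(BJ)/def2-SVP. In the calculation, C3-S8 has made 51% of its change in bond order at the transition state, and C3-O1 has made 55% of its change in bond order. At the transition state, C3-O1 and C3-S8 are about equally far along.

B: What happens to the charge on the two atoms competing for C3?

A: The calculation places -0.29 e on O1 at the reactant end of the path and -0.37 e on O1 at the transition state. At the other atom it places -0.15 e on S8 at the reactant end of the path and -0.04 e on S8 at the transition state.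

B: So where does that leave the saddle point on the path?

A: This is a central transition state, and the path runs in one stage.

B: How high is the climb?

A: For the energies, here the level is PBE0-D3(BJ)/def2-TZVP//B3LYP-D3(BJ)/def2-SVP in the gas phase, energies are told in electronic energy and a barrier is measured from the reactant at its lowest located minimum, save where something else is named. The step costs a 38.7 kcal/mol barrier in electronic energy above the reactant at its lowest located minimum at PBE0-D3(BJ)/def2-TZVP//B3LYP-D3(BJ)/def2-SVP in the gas phase.

B: And where does it end?

A: The step closes with a reaction energy that comes to -15.9 kcal/mol in electronic energy between the reactant and the product, each at its lowest located minimum at PBE0-D3(BJ)/def2-TZVP//B3LYP-D3(BJ)/def2-SVP in the gas phase.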